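`CC[C:6]#[N+:1][CH-:9]/[C:3](C)=[N:7]/c1ccc(F)cc1`

The open chain carries its groups at both ends. C6 bears an ethyl group and is drawn with a triple bond to the positively charged N1. N1 is also bonded to C9, the negatively charged carbon, which carries one hydrogen. C9 is joined to C3, and C3 bears a methyl group and a double bond to N7. N7 bears a fluorophenyl ring.

The step as drawn is `CC[C:6]#[N+:1][CH-:9]/[C:3](C)=[N:7]/c1ccc(F)cc1>>CC[c:6]1[n:1][cH:9][c:3](C)[n:7]1-c1ccc(F)cc1`

As drawn, from left to right, this step is a ring closure of a C-imidoyl nitrile ylide to an imidazole.

Which bonds change in the drawing? C6-N7 forms, and the chain becomes a five-membered ring of C6, N1, C9, C3 and N7. C9-C3 rises to a double bond in the drawn product, C6-N1 drops from a triple to a double bond, and C3-N7 drops to a single bond. The ethyl group stays on C6, the methyl group on C3 and the fluorophenyl ring on N7, and all three now stand on the ring.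

How high is the saddle point between these two structures? The setting, unless another is named: electronic energy, ωB97M-V/def2-TZVP//B3LYP-D3(BJ)/def2-SVP, the gas phase, with a barrier measured from the reactant at its lowest located minimum. For this ring closure the calculation finds a barrier of 0.7 kcal/mol at ωB97M-V/def2-TZVP//B3LYP-D3(BJ)/def2-SVP in the gas phase, in electronic energy, above the reactant at its lowest located minimum.

Does the starting point of the count change that figure? The reactant end of the path offers a second zero, and from there the closure has a barrier of 0.7 kcal/mol at ωB97M-V/def2-TZVP//B3LYP-D3(BJ)/def2-SVP in the gas phase, in electronic energy, above the minimum at the reactant end of the path.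

What do other levels of theory give for this saddle point? Level after level on the same structures (the saddle point and the minima on both sides, from B3LYP-D3(BJ)/def2-SVP), the barrier in electronic energy above the reactant at its lowest located minimum in the gas phase reads 1.1 kcal/mol at B3LYP-D3(BJ)/def2-SVP, 1.1 kcal/mol at PBE0-D3(BJ)/def2-SVP, 1.0 kcal/mol at ωB97X-D/6-311+G(d,p), 1.3 kcal/mol at ωB97X-D/def2-TZVP and 0.7 kcal/mol at ωB97M-V/def2-TZVP.

How far does each value move from that of the level used for the geometry? Three comparisons take that up. In the first, from B3LYP-D3(BJ)/def2-SVP to PBE0-D3(BJ)/def2-SVP//B3LYP-D3(BJ)/def2-SVP the barrier, counted from the reactant at its lowest located minimum, moves by 0.0 kcal/mol: the two values count as about the same; both barriers are in electronic energy in the gas phase. In the second, from B3LYP-D3(BJ)/def2-SVP to ωB97X-D/6-311+G(d,p)//B3LYP-D3(BJ)/def2-SVP the barrier, counted from the reactant at its lowest located minimum, moves by 0.1 kcal/mol: the two values count as about the same; both barriers are in electronic energy in the gas phase. In the third, from B3LYP-D3(BJ)/def2-SVP to ωB97X-D/def2-TZVP//B3LYP-D3(BJ)/def2-SVP the barrier, counted from the reactant at its lowest located minimum, moves by 0.2 kcal/mol: the two values count as about the same; both barriers are in electronic energy in the gas phase.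

Where does the closure lead? The end of the path is the imidazole `CCc1ncc(C)n1-c1ccc(F)cc1`.

The step has a -55.7 kcal/mol reaction energy at B3LYP-D3(BJ)/def2-SVP in the gas phase, in electronic energy, between the minima at the two ends of the path.

The closure has a -63.2 kcal/mol reaction energy at ωB97M-V/def2-TZVP//B3LYP-D3(BJ)/def2-SVP in the gas phase, in electronic energy, between the minima at the two ends of the path.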